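`COC(=O)CC[C:5](=[O:7])[CH2:1][SiH3:2]>>COC(=O)CC[C:5]([O:7][SiH3:2])=[CH2:1]`

`CC(C)(C)C[C:5](=[O:7])[CH2:1][SiH3:2]>>CC(C)(C)C[C:5]([O:7][SiH3:2])=[CH2:1]`

The pair shown is made of two reactions of a single class: each time, from left to right as drawn, a 1,3-shift of a silyl group from carbon to oxygen.

In the (methoxycarbonyl)methyl member and the tert-butyl member alike, the business end is a ketone carbon, C5, double-bonded to O7 and single-bonded to the methylene carbon C1, and C1 carries the silyl group through Si2. That ketone stands on the left-hand side of each reaction. On the right-hand side of each stands one product, in which C1 is a terminal methylene double-bonded to C5, and O7 links C5 to Si2. The right-hand side has one bond that the left-hand side has not: Si2-O7 forms. One bond is gone: Si2-C1 breaks. Along C1, C5 and O7, the drawing also changes: C1-C5 rises to a double bond and C5-O7 drops to a single bond. The one group that is changed lies on the other side of C5. C5 carries another methylene carbon in both members, and this methylene bears the (methoxycarbonyl)methyl group in the (methoxycarbonyl)methyl member and the tert-butyl group in the tert-butyl member. That methylene lies between the group and C5 on both sides of each reaction, which puts the group further off from the atoms whose bonds change, neither on one of them nor next to one.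

Only the level changes; the reaction energies stay electronic and in the gas phase; reactants and products keep the structures optimised at B3LYP-D3(BJ)/def2-SVP, at whichever level their energy is computed; two reaction energies within 1.0 kcal/mol of each other are too close to call; otherwise the more negative one is named as the lower; either member's reaction energy is a difference between the reactant and the product, each at its lowest located minimum: right-hand side less left-hand side.

At M06-2X/def2-TZVP the reaction energy of the (methoxycarbonyl)methyl member is -9.5 kcal/mol and that of the tert-butyl member -10.5 kcal/mol; the two differ by 1.0 kcal/mol: too close to call.

The (methoxycarbonyl)methyl member has a reaction energy of -6.0 kcal/mol at ωB97M-V/def2-TZVP, the tert-butyl member one of -7.4 kcal/mol, so that the tert-butyl member lies 1.4 kcal/mol lower.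

On paper, the tert-butyl member's reaction forwards and the (methoxycarbonyl)methyl member's backwards add up to an exchange, whose energy is the tert-butyl member's reaction energy less the (methoxycarbonyl)methyl member's.

Between M06-2X/def2-TZVP and ωB97M-V/def2-TZVP the shifts in reaction energy are +3.5 kcal/mol for the (methoxycarbonyl)methyl member, +3.1 kcal/mol for the tert-butyl member; the difference between the two changes by 0.4 kcal/mol, from -1.0 kcal/mol to -1.4 kcal/mol.

In this class, where 196 pairs of 185 reactions are counted, by size, reaction energies shift by 3.0 kcal/mol in the median and differences change by 0.3 kcal/mol; eight in ten differences change by no more than 0.6 kcal/mol; a lower member is named at M06-2X/def2-TZVP in 144 pairs; at ωB97M-V/def2-TZVP that member stays lower in 134, gives way in none, and the call is too close in 10; this pair is one of the pairs counted for the class.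

For one more pair from the class, take the difference at ωB97M-V/def2-TZVP to be its value at M06-2X/def2-TZVP: within 0.6 kcal/mol of that value eight times out of ten; in 134 of the 144 ranked pairs the lower member stays the same; one reaction energy alone shifts by 3.0 kcal/mol in the median, at least double the 0.3 kcal/mol of a difference; agreement between the two settings is counted; the accuracy of either level is a separate matter.

This pair's own difference changes by 0.4 kcal/mol between the two settings, within the rule's 0.6 kcal/mol; the call is too close at M06-2X/def2-TZVP; at ωB97M-V/def2-TZVP the lower reaction energy belongs to the tert-butyl member.

How often such an estimate holds was counted on some computed cases of the class; for further cases it may hold less often.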